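The step as drawn is `C[C@:8]12C[C@@H](CC#N)[C@H:4]([N:9]=[N:1]1)[N:2]=[N:3]2>>C[C:8]1=[N:1][N:9]=[CH:4][C@H](CC#N)C1.[N:2]#[N:3]`: a methyl group sits on C8, a hydrogen on C4, the ring carbon next to C4 bears a cyanomethyl group, and a methylene group lies next to C8. The step drawn here, read from left to right, is a retro-Diels-Alder loss of dinitrogen from the bicyclic adduct of an azine and an alkene. The reactant `C[C@:8]12C[C@@H](CC#N)[C@H:4]([N:9]=[N:1]1)[N:2]=[N:3]2` is a bicycle with C8 and C4 as its bridgeheads. Three bridges of two atoms each link them: N1 and N9, joined by a double bond; N3 and N2, also joined by a double bond; and the methylene carbon with the substituted ring carbon. C8 holds N1 and N3, and C4 holds N9 and N2. Two molecules stand on the product side. Dinitrogen `[N:2]#[N:3]` consists of N2 and N3. The other product, `C[C:8]1=[N:1][N:9]=[CH:4][C@H](CC#N)C1`, is a monocycle with six ring atoms, two of them adjacent nitrogens. C8-N3 and N2-C4 break, and the product side bonds no new pair of atoms. C8-N1 rises to a double bond, and C4-N9 rises to a double bond. N9-N1 drops to a single bond, and N3-N2 rises to a triple bond. By reaction energy is meant the difference between the separate, relaxed molecules of the two sides; only the level of the energy changes: the geometries are those of B3LYP-D3(BJ)/def2-SVP; electronic energies in the gas phase are used throughout. The reaction energy of this step is -38.5 kcal/mol at M06-2X/def2-TZVP, -36.5 kcal/mol at ωB97M-V/def2-TZVP, a shift of +2.0 kcal/mol. For this class (538 counted steps), the median shift is +2.1 kcal/mol, with eight of ten between +1.8 kcal/mol and +2.5 kcal/mol; this step, one of those counted, lies inside that span. For a further step in this class, the class's rule gives its reaction energy at ωB97M-V/def2-TZVP as the one at M06-2X/def2-TZVP plus 2.1 kcal/mol, allowing 0.4 kcal/mol (how far the span above reaches from its median); it is the shift's spread that the margin measures: how near either level comes to the true value is another matter. On this step: -38.5 kcal/mol plus 2.1 kcal/mol gives -36.4 kcal/mol; the value computed at ωB97M-V/def2-TZVP is -36.5 kcal/mol; 0.1 kcal/mol apart, inside the margin.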